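Take the reaction as drawn, `FC(F)(F)C=[C:2]=[O:1].CO[C:5](C)=[C:6]=O>>CO[C@@:5]1(C)/[C:2](=C/C(F)(F)F)[O:1][C:6]1=O`, and start with the groups on the labelled atoms. On the left stand two ketenes. Look at `[O:1]=[C:2]=CC(F)(F)F`: C2 is the central carbon of the cumulated chain, doubly bonded to O1, and the carbon next to it carries one hydrogen and a trifluoromethyl group. Now look at `CO[C:5](C)=[C:6]=O`: C6 is the central carbon, with its own oxygen, and C5 next to it bears a methoxy group and a methyl group. Does C5 carry a hydrogen? It does not: its bonds go to the methoxy oxygen, the methyl carbon and, doubly, to C6.

What stands on the right? Read `CO[C@:5]1(C)[C:6](=O)[O:1]/[C:2]1=C\C(F)(F)F` by its labels. C5 is bonded to C2 and O1 is bonded to C6, so a four-membered ring closes, made of C5, C2, O1 and C6. That ring is a lactone: C6 is its carbonyl carbon, O1 its ring oxygen. Which atoms came from where? The trifluoromethyl ketene gives the ring C2 and O1, the two ends of its carbon-oxygen double bond. The methoxy ketene gives C5 and C6, the two ends of its carbon-carbon double bond. What is left outside the ring? On C6 stands the carbonyl oxygen of the methoxy ketene, and from C2 an exocyclic double bond runs to the carbon with the hydrogen and the trifluoromethyl group. C5 now holds four different groups: the methoxy group, the methyl group, C2 and C6, and the product is drawn as one configuration at that centre. How high is the saddle point on the way to this ring?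

Energies are electronic, at B3LYP-D3(BJ)/def2-SVP; the barrier is counted from the complex of the two partners; each number in a solvent rests on single points at the gas-phase geometries and is set against the gas phase; 0.5 kcal/mol or less counts as about the same. For this step the calculation finds a barrier of 18.1 kcal/mol in the gas phase. In the conductor-like model acetonitrile lowers the barrier by 7.9 kcal/mol and toluene lowers it by 4.1 kcal/mol. In SMD acetonitrile lowers the barrier by 8.1 kcal/mol and toluene lowers it by 3.5 kcal/mol. The two continuum models part most for toluene: SMD gives a barrier 0.6 kcal/mol higher than the conductor-like model. Charges are IAO charges. The labelled atoms are C2 and O1 of the trifluoromethyl ketene and C5 and C6 of the methoxy ketene: C5-C2 forms, C6-O1 forms, C5-C6 drops to a single bond and C2-O1 drops to a single bond. At the transition state the labelled atoms bear 0.33 e more charge, signs aside, than at the reactant end of the path. Of every 100 steps computed alike whose labelled atoms bear over 0.10 e more charge, signs aside, at the transition state, acetonitrile in the conductor-like model lowers the barrier in 64, leaves it about the same in 20 and raises it in 16: this step is one of the 64 with the lower barrier; in SMD acetonitrile lowers this step's barrier.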